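`CC(=O)/[CH:8]=[N+:4](/C)[O-:9].CC(C)C[C:1]#[CH:3]>>CC(=O)[C@H:8]1[N:4](C)[O:9][CH:3]=[C:1]1CC(C)C`

`CC(=O)/[CH:8]=[N+:4](/C)[O-:9].N#CC[C:1]#[CH:3]>>CC(=O)[C@@H:8]1[N:4](C)[O:9][CH:3]=[C:1]1CC#N`

The two reactions shown share their class: either one, taken from left to right as drawn, is a 1,3-dipolar cycloaddition of a nitrone to an alkyne.

In the isobutyl member and the cyanomethyl member alike, the left-hand side holds the same nitrone and an alkyne as two separate molecules. In the nitrone, C8 carries an acetyl group and a hydrogen and is double-bonded to N4; N4 carries a methyl group and a formal positive charge, and O9, singly bonded to N4, a formal negative charge. In the alkyne, C1 and C3 are joined by a triple bond, and C3 carries a hydrogen. The right-hand side of each member is one neutral molecule with a five-membered ring, in which C8 is bonded to N4, N4 to O9, O9 to C3, C3 to C1 and C1 to C8. Two bonds are new there: C8-C1 and O9-C3. C8-N4 drops to a single bond, C1-C3 is a double bond on this side, and the formal charges on N4 and O9 are gone. The drawing shows no bond lost outright. The one group that differs stands on C1 on both sides: isobutyl in the isobutyl member, cyanomethyl in the cyanomethyl member. C1 is itself an atom whose bonds change, and each group is bonded to it through a methylene carbon; the two members differ from that carbon outward.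

The four numbers rest on the structures optimised in the gas phase; which member has the lower, that is the more negative, reaction energy is said only for differences above 1.0 kcal/mol; the reaction energies compared are electronic ones, from the single level B3LYP-D3(BJ)/def2-SVP; either member's reaction energy is a difference between the separate, relaxed molecules of the two sides: right-hand side less left-hand side. The isobutyl member has a reaction energy of -47.3 kcal/mol in the gas phase, the cyanomethyl member one of -50.7 kcal/mol; the cyanomethyl member's reaction energy is the lower of the two, by 3.4 kcal/mol. In a conductor-like polarizable continuum model of acetonitrile, -42.3 kcal/mol is computed as the reaction energy of the isobutyl member, -45.1 kcal/mol as that of the cyanomethyl member: the cyanomethyl member is lower in reaction energy by 2.8 kcal/mol. Subtracting the isobutyl member's reaction energy from the cyanomethyl member's gives the energy of a formal exchange: the cyanomethyl member's reaction forwards, the isobutyl member's backwards. The shifts from the gas phase to the conductor-like model of acetonitrile are +5.0 kcal/mol (the isobutyl member) and +5.6 kcal/mol (the cyanomethyl member); with its sign, the difference is -3.4 kcal/mol before and -2.8 kcal/mol after the change, 0.6 kcal/mol apart. Within the class (482 counted pairs from 461 reactions), signs aside, the median is 5.3 kcal/mol for a reaction energy's shift and 0.4 kcal/mol for a difference's change, and 0.9 kcal/mol bounds the change in eight pairs out of ten; a lower member is named in the gas phase in 315 pairs; in the conductor-like model of acetonitrile that member stays lower in 285, gives way in none, and the call is too close in 30; the pairs counted for the class include this pair. In the case of one more pair from this class, carry the difference in the gas phase over unchanged; eight times out of ten the difference in the conductor-like model of acetonitrile lies within 0.9 kcal/mol of that; the lower member stays the lower in 285 of 315 pairs that can be ranked; single reaction energies are shifted at least twice as much, 5.3 kcal/mol against 0.4 kcal/mol in the median; the counts compare one setting with the other and give no verdict on the continuum model. The rule, applied to this pair, misses by 0.6 kcal/mol, within the 0.9 kcal/mol allowed; the ranking is the same both times: the cyanomethyl member lies lower in the gas phase and in the conductor-like model of acetonitrile.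

How often such an estimate holds was counted on some computed cases of the class; for further cases it may hold less often.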